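Question: in the step `N/[CH:2]=[CH:7]\C[C@@H:5](N)[CH:3]=O>>N[C@H:2]([CH:3]=O)[C@H:7]1C[C@H:5]1N`, which bonds change between the labelled carbons, and how high is the barrier?

An amino group sits on C2, one end of the double bond to C7, and another amino group sits on C5, next to the formyl carbon C3. The reactant `N/[CH:2]=[CH:7]\C[C@@H:5](N)[CH:3]=O` is an open chain in which a methylene group links C7 to C5, and C3 is the aldehyde carbon, with its oxygen and one hydrogen. Neither molecule carries a formal charge. Its class: steps of two public data sets, computed anew, in which bonds between the same elements form, break and change their order in the same pattern.

Four carbons react: C2, C7, C5 and C3. The nitrogen atoms, the aldehyde oxygen and the methylene carbon keep the bonds they have as drawn, and every hydrogen stays on its carbon. C5-C3 breaks, which takes the formyl group off C5. C3-C2 forms, a new bond that places the same formyl group on C2. C5-C7 forms and closes a ring of three carbons: C5, C7 and the methylene carbon. C2-C7 drops to a single bond. The product `N[C@H:2]([CH:3]=O)[C@H:7]1C[C@H:5]1N` is a cyclopropane whose new ring carries an amino group and one hydrogen on C5, and one hydrogen and the side chain on C7. That side chain is C2, which now bears its amino group, the formyl group and one hydrogen. At the saddle point the reacting atoms form a ring of four atoms, linked through C2-C7, C5-C7, C5-C3 and C3-C2.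

Counted from the minimum at the reactant end of the path: electronic energies, gas phase, geometries from B3LYP-D3(BJ)/def2-SVP throughout. Between M06-2X/def2-TZVP and ωB97M-V/def2-TZVP this step's barrier moves by +1.6 kcal/mol: from 73.7 kcal/mol to 75.3 kcal/mol. The 256 steps of its class computed alike show +0.8 kcal/mol in the median for that change, eight of ten between -0.4 kcal/mol and +2.1 kcal/mol: this step lies inside that span. The barrier at M06-2X/def2-TZVP with the class's median added came within 1.3 kcal/mol of the barrier at ωB97M-V/def2-TZVP in eight of ten or more of these steps: allow for as much on a next step of the class. For this step the sum is 74.5 kcal/mol and the barrier at ωB97M-V/def2-TZVP 75.3 kcal/mol: 0.8 kcal/mol apart, within the allowance; without the median added the miss is 1.6 kcal/mol; this step is one of the 256 steps counted.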